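What sits at the reacting atoms of this step, as drawn? The reaction reads `[BH3-:5][NH3+:7].C/[N:9]=[CH:2]/c1ccccc1Cl>>[BH2:5][NH2:7].C[NH:9][CH2:2]c1ccccc1Cl`.

As drawn, from left to right, this step is a transfer of two hydrogens from an amine borane to an imine.

What does the left side hold? In the amine borane `[BH3-:5][NH3+:7]`, B5 bears a formal negative charge and N7 a formal positive charge. Each of these two atoms carries three hydrogens; H5 on B5 and H7 on N7 are the two that leave. In the imine `C/[N:9]=[CH:2]/c1ccccc1Cl`, C2 and N9 share the double bond. N9 bears a methyl group. C2 bears one hydrogen and a phenyl ring, with a chlorine on the ring carbon next to the point of attachment.

Which bonds are gone on the right side? H7-N7 breaks and B5-H5 breaks, one bond to hydrogen from each end of the amine borane.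

Which bonds are new? H7-N9 forms and H5-C2 forms, one at each end of the imine's double bond. C2-N9 drops to a single bond in the same step. The hydrogen from nitrogen N7 lands on nitrogen N9, and the hydrogen from boron lands on carbon.

What stands on the right side? The amine `C[NH:9][CH2:2]c1ccccc1Cl` has the former H7 on N9, and its C2 is a methylene carbon that holds the former H5. The aminoborane `[BH2:5][NH2:7]` has two hydrogens on B5 and two on N7, with no formal charge on either atom.

The two reaction energies told here are taken between the separate, relaxed molecules of the two sides, as the product side's energy less the reactant side's; the geometries, the harmonic frequencies and the energies all come from one level, B3LYP-D3(BJ)/def2-SVP in the gas phase; the class is one in which two molecules become two others; each species counts as an ideal gas at 1 atm, 298.15 K.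

This step has an electronic reaction energy of -24.7 kcal/mol; in free energy it stands at -23.0 kcal/mol: a correction of +1.7 kcal/mol.

By itself the entropy term is +0.3 kcal/mol: no molecule is gained or lost, so little free motion is traded for vibration or back; zero-point energy and thermal enthalpy make up the other +1.4 kcal/mol of the correction.

Taking every class together, over 2,071 computed steps in which two molecules become two others, none larger than 23 non-hydrogen atoms, +1.9 kcal/mol is the median correction, and from +0.1 kcal/mol to +3.7 kcal/mol lie four in five; for a similar step of a class not counted here: add 1.9 kcal/mol to its electronic reaction energy; margin 1.8 kcal/mol. A step run backwards has the opposite correction, though, so that estimate holds only for steps like those counted.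

In this class by itself 127 steps are counted: a median correction of +1.8 kcal/mol, with four in five from +1.1 kcal/mol to +2.8 kcal/mol; this step lies inside that range.

The class's rule gives a further step's reaction energy in free energy as its electronic reaction energy plus 1.8 kcal/mol, give or take 1.0 kcal/mol, that range's farthest reach from its median; a margin here is on the correction alone, not on the reaction energy's own accuracy.

The coarser rule, worked on this step, gives -22.8 kcal/mol where the calculation has -23.0 kcal/mol: 0.2 kcal/mol apart, inside the coarser rule's margin of 1.8 kcal/mol.

The class's rule, worked likewise: -24.7 kcal/mol plus 1.8 kcal/mol gives -22.9 kcal/mol, 0.1 kcal/mol from the computed -23.0 kcal/mol, inside the class's margin of 1.0 kcal/mol; on this step the class's rule is the closer of the two.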